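`CC(=O)[N-:5][N+:1](C)=[CH2:9].c1csc([C:2]#[CH:7])c1`

Groups first. N5 carries an acetyl group and the negative formal charge. Its neighbour N1 carries a methyl group and the positive formal charge, and it is double-bonded to C9, a bare methylene end with two hydrogens. On the alkyne, C2 bears a thiophene ring, joined at the ring carbon next to sulfur, and C7 is the terminal carbon with one hydrogen. The nitrogen compound brings three reacting atoms in a row, C9, N1 and N5; the alkyne brings two, C7 and C2.

The whole step as drawn: `CC(=O)[N-:5][N+:1](C)=[CH2:9].c1csc([C:2]#[CH:7])c1>>CC(=O)[N:5]1[N:1](C)[CH2:9][CH:7]=[C:2]1c1cccs1`.

As drawn, from left to right, this step is a 1,3-dipolar cycloaddition of an azomethine imine to an alkyne.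

Two bonds form, and every atom of both molecules ends up in the product. C9-C7 forms, joining the methylene end to the terminal alkyne carbon with its hydrogen. N5-C2 forms, joining the acetyl-bearing nitrogen to the alkyne carbon with the thiophene ring. Nothing breaks outright. C9-N1 drops to a single bond. C7-C2 drops from a triple to a double bond. The nitrogen-nitrogen bond is drawn single on both sides, and the acetyl group, the methyl group and the thiophene ring stay as drawn.

The product `CC(=O)[N:5]1[C:2](c2cccs2)=[CH:7][CH2:9][N:1]1C` has lost both formal charges, and what is new in it is a five-membered ring closed through N5, N1, C9, C7 and C2, with its one double bond between C7 and C2. In that ring C9 is a methylene, C7 bears its hydrogen, C2 bears the thiophene ring, N5 the acetyl group and N1 the methyl group.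

Both barriers count from the separated molecules, at B3LYP-D3(BJ)/def2-SVP, with geometries and harmonic frequencies of that level, as ideal gases at 298.15 K and 1 atm each; in this class two molecules meet at the saddle point.

A Gibbs free energy of activation adds to the electronic barrier the changes in zero-point energy, thermal enthalpy and, times minus the temperature, entropy.

This reaction's barrier: 5.5 kcal/mol in electronic energy, 18.8 kcal/mol in free energy; the correction is +13.3 kcal/mol.

Two molecules become one unit at the saddle point, so free motion turns into vibration: the entropy term alone comes to +12.9 kcal/mol.

In the 54 reactions counted for this class the median correction is +13.2 kcal/mol, four in five from +11.7 kcal/mol to +15.0 kcal/mol; here it lies inside that range.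

What to try on a further reaction of the class: add 13.2 kcal/mol, allow a margin of 1.8 kcal/mol; at least four cases in five stayed inside that.

This reaction's own sum, 18.7 kcal/mol, misses the computed 18.8 kcal/mol by 0.1 kcal/mol: inside the margin.

How often such an estimate holds was counted on some computed cases of the class; for further cases it may hold less often.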